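Notes to self on this step: `C[C:7]#[CH:8].C[S:5][OH:6]>>C[C:7](=[CH2:8])[S@:5](C)=[O:6]`. C7 carries a methyl group and is joined to C8 by the triple bond; C8 is the terminal carbon and has its own hydrogen. On the other molecule, S5 carries a methyl group and is bonded to O6, and O6 carries H6. The step drawn here, read from left to right, is a syn addition of a sulfenic acid to an alkyne over five centres, giving the vinyl sulfoxide. Partner A is `[CH:8]#[C:7]C`, which bears C7 and C8, and partner B is `C[S:5][OH:6]`, which bears H6, S5 and O6.

Reading the drawing: two bonds form, C8-H6 and C7-S5, and O6-H6 breaks. C8-C7 goes from triple to double and S5-O6 from single to double as drawn. H6 moves from O6 to C8, and S5 ends up bonded to C7, the carbon with the methyl group. Open points: how long are these three bonds at the saddle point, how far has each come, does the hydrogen move as one event, which partner gives up electrons, how high is the barrier, and where does the step end?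

Geometry comes next. The saddle point shows 1.44 Å for C8-H6 and 2.39 Å for C7-S5 and 1.17 Å for O6-H6 at the transition state. Charges are IAO charges and bond orders are Wiberg bond orders in the IAO basis, at B3LYP-D3(BJ)/def2-SVP. The bond order of C8-H6 at the transition state, 0.37, and that of C7-S5, 0.37, are about the same. The calculation also has an O6-H6 bond order of 0.51 at the transition state and a C8-C7 bond order of 2.35. How far along does that put each one? C8-H6 has covered 39% of the way to its product bond order, and C7-S5 has covered 44% of the way to its product bond order. O6-H6 has covered 39% of the way to its product bond order. On average the three forming and breaking bonds stand at 41% of their change in bond order, and the transition state is central.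

What about the hydrogen itself? Along the path O6-H6 and C8-H6 change together, and O6-H6 and C8-H6 are about equally far along at the transition state. The saddle point has a single imaginary frequency of 930i cm-1. Of the stretching of the three forming and breaking bonds in the imaginary mode, C8-H6 makes up 53%. Of the stretching of the three forming and breaking bonds in the imaginary mode, O6-H6 makes up 46%. Of the stretching of the three forming and breaking bonds in the imaginary mode, C7-S5 makes up 1%. And the path as a whole? Along the path the bonds change in one stage.

Which way does charge go? Partner B has given up 0.14 e of charge at the transition state, and partner A has taken up 0.14 e of charge at the transition state. Within partner B, S5 starts with a charge of 0.32 e on S5 at the reactant end of the path and arrives at a charge of 0.60 e on S5 at the transition state. Within partner A, C8 starts with a charge of -0.26 e on C8 at the reactant end of the path and arrives at a charge of -0.36 e on C8 at the transition state.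

Now the height of the step. Read every energy as free energy (low modes after Grimme, 1 M) at ωB97M-V/def2-TZVP on geometries from B3LYP-D3(BJ)/def2-SVP in the gas phase unless the sentence names something else, and every barrier as measured from the separated molecules. The calculation gives a barrier of 21.7 kcal/mol at ωB97M-V/def2-TZVP//B3LYP-D3(BJ)/def2-SVP in the gas phase, in free energy (low modes after Grimme, 1 M), above the separated molecules. The step ends with a -17.6 kcal/mol reaction energy at ωB97M-V/def2-TZVP//B3LYP-D3(BJ)/def2-SVP in the gas phase, in free energy (low modes after Grimme, 1 M), between the separate, relaxed molecules of the two sides.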